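The chloro member: `Br[C:2]#[N+:9][O-:3].O=C1CCC[CH:1]=[C:7]1Cl>>O=C1CCC[C@H:1]2[O:3][N:9]=[C:2](Br)[C@@:7]12Cl`. The methyl member: `Br[C:2]#[N+:9][O-:3].C[C:7]1=[CH:1]CCCC1=O>>C[C@@:7]12C(=O)CCC[C@@H:1]1[O:3][N:9]=[C:2]2Br`. The pair shown is made of two reactions of a single class: each time, from left to right as drawn, a 1,3-dipolar cycloaddition of a nitrile oxide to an alkene.

The two reactions differ in a single group: the chloro member carries a chlorine atom on C7, where the methyl member carries a methyl group. On the left-hand side of each reaction stand two separate molecules. One is the nitrile oxide, in which C2 bears a bromine atom and a triple bond to N9, and N9, with a formal positive charge, is bonded to O3, with a formal negative charge. The other is a six-membered ring ketone with a double bond between C7 and C1; C7 is bonded to the carbonyl carbon of the ring. On the right-hand side stands one molecule with two rings. C2-C7 forms, and O3-C1 forms. These two new bonds close a five-membered ring of O3, N9, C2, C7 and C1, which shares C7-C1 with the six-membered ring. C7-C1 drops to a single bond. C2-N9, triple on the left-hand side, is double on the right-hand side, and the formal charges on N9 and O3 are gone. In both members the changed group sits directly on C7, an atom whose bonds change. On the left-hand side C7 is a doubly bonded ring carbon; on the right-hand side it is a ring-fusion carbon bonded to C1, C2, the carbonyl carbon and the changed group.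

Lower means more negative or less positive, and a lower member is named only where the two differ by more than 1.0 kcal/mol; the structures of reactants and products were optimised once, at B3LYP-D3(BJ)/def2-SVP, and both levels use them; neither the kind of energy nor the medium changes: each number is an electronic reaction energy in the gas phase; for both members the reaction energy is taken between the separate, relaxed molecules of the two sides, right-hand side less left-hand side. At B3LYP-D3(BJ)/def2-SVP the chloro member shows a reaction energy of -44.1 kcal/mol, the methyl member one of -45.4 kcal/mol; the methyl member's reaction energy is the lower of the two, by 1.3 kcal/mol. At B3LYP-D3(BJ)/def2-TZVP the reaction energy of the chloro member is -39.7 kcal/mol and that of the methyl member -41.4 kcal/mol: the methyl member is lower in reaction energy by 1.7 kcal/mol. On paper, the methyl member's reaction forwards and the chloro member's backwards add up to an exchange, whose energy is the methyl member's reaction energy less the chloro member's. The step from B3LYP-D3(BJ)/def2-SVP to B3LYP-D3(BJ)/def2-TZVP changes the reaction energy of the chloro member by +4.4 kcal/mol and that of the methyl member by +4.0 kcal/mol; with its sign, the difference is -1.3 kcal/mol before and -1.7 kcal/mol after the change, 0.4 kcal/mol apart. The count for this class covers 935 pairs built from 1,017 reactions: one reaction energy shifts by 4.4 kcal/mol and a pair's difference by 0.5 kcal/mol (median sizes); in eight pairs out of ten the difference changes by 0.9 kcal/mol at most; for the 676 pairs that can be ranked at B3LYP-D3(BJ)/def2-SVP, the ranking at B3LYP-D3(BJ)/def2-TZVP is the same in 591, reversed in none and too close to call in 85; this pair is one of the pairs counted for the class. For one more pair from the class, the difference at B3LYP-D3(BJ)/def2-SVP is kept as the estimate at B3LYP-D3(BJ)/def2-TZVP, with 0.9 kcal/mol either way covering eight cases out of ten; in 591 of the 676 ranked pairs the lower member stays the same; single reaction energies are shifted at least twice as much, 4.4 kcal/mol against 0.5 kcal/mol in the median; agreement between the two settings is counted; the accuracy of either level is a separate matter. Carried over unchanged, this pair's difference would be off by 0.4 kcal/mol, within the 0.9 kcal/mol allowed; at B3LYP-D3(BJ)/def2-SVP as at B3LYP-D3(BJ)/def2-TZVP, the lower reaction energy belongs to the methyl member.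

How often such an estimate holds was counted on some computed cases of the class; for further cases it may hold less often.

B3LYP-D3(BJ)/def2-TZVP puts the reaction energies too high: on the same geometries ωB97M-V/def2-TZVP gives -51.2 kcal/mol for the chloro member and -53.4 kcal/mol for the methyl member.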